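You have two bonds to deal with in `FC(F)(F)[C:9]#[N+:1][CH-:6][C:2]1=[C:10]([CH3:7])CCCC1>>FC(F)(F)/[CH:9]=[N:1]/[CH:6]=[C:2]1/CCCC[C:10]1=[CH2:7]`: H7-C9 has to form and H7-C7 has to break. The step drawn here, read from left to right, is a [1,6] shift of hydrogen from a methyl group, cis to the dipole on the far carbon of the vinyl group, to the nitrile carbon of a C-vinyl nitrile ylide, giving a 2-azatriene. What do you start from? The reactant carries a positive formal charge on N1 and a negative formal charge on C6. C6 bears one hydrogen and joins N1 to C2. A triple bond links N1 to C9, and C9 bears a trifluoromethyl group. C2 and C10 are the double-bonded pair of a six-membered carbon ring whose other four members are methylene groups. C2 carries C6, and C10 carries the methyl carbon C7, where H7 is one of three hydrogens. What is new in the product? You now have a molecule with no formal charges. C9 bears the former H7 and has a double bond to N1. C2-C6 rises to a double bond, C7-C10 rises to a double bond, and C10-C2 drops to a single bond. C7 is now a methylene end with two hydrogens, attached to the ring by that new double bond. Geometries from B3LYP-D3(BJ)/def2-SVP; on them electronic energies in the gas phase, barriers from the reactant at its lowest located minimum. Between B3LYP-D3(BJ)/def2-SVP and ωB97M-V/def2-TZVP this step's barrier moves by +4.3 kcal/mol: from 14.8 kcal/mol to 19.1 kcal/mol. Among the 166 steps of its class computed alike the median move is +2.8 kcal/mol; between +2.0 kcal/mol and +3.6 kcal/mol lie eight of ten: this step lies over the upper end of that span. With the median of the class added, the barrier at B3LYP-D3(BJ)/def2-SVP met the one at ωB97M-V/def2-TZVP within 0.8 kcal/mol in eight of ten or more of the counted steps; the same sum and allowance serve for a next step computed alike. Left as it stands, this step's 14.8 kcal/mol at B3LYP-D3(BJ)/def2-SVP lies 4.3 kcal/mol from its barrier at ωB97M-V/def2-TZVP; counting the median in, the sum is 17.6 kcal/mol, the distance 1.5 kcal/mol: outside the allowance. The 166 steps counted include this step.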